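`CC(=O)O[C:1]1=[CH:4][S:9][C:5](C)(C)[CH:7]=[CH:3]1`

Start with what sits around the bonds in play. Two methyl groups sit on C5, the one saturated ring carbon, which is bonded to S9 and C7. The ester group sits on C1, and C4, carrying a hydrogen, links C1 to S9. The step as drawn is `CC(=O)O[C:1]1=[CH:4][S:9][C:5](C)(C)[CH:7]=[CH:3]1>>CC(=O)O/[C:1]([CH:4]=[S:9])=[CH:3]/[CH:7]=[C:5](C)C`.

The step drawn here, read from left to right, is a six-electron ring opening of a 2H-thiopyran, in which the bond from sulfur to the saturated ring carbon breaks, to an open-chain thiocarbonyl compound with a cis middle double bond.

In the drawing, S9-C5 breaks. S9-C4, C5-C7 and C3-C1 each rise to a double bond. C7-C3 and C1-C4 each drop to a single bond.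

Before any calculation, the forecaster reasoned that the new carbon-sulfur pi bond was weak beside the sigma bond lost. It expected the ring to be the more stable partner by a clear margin. Extended conjugation in the open chain should pay back part of that cost. The two methyl groups on the new alkene carbon should help as well. The forecaster concluded that this repayment would fall short, with the open chain above the ring. For the barrier, the forecaster reasoned that long soft sulfur bonds would make the cyclic array at the saddle point easy to reach. The reluctance of carbon and sulfur to form a pi bond should push the barrier up.

Now the energies. Unless something else is named, barriers are counted from the reactant at its lowest located minimum and given in electronic energy, in the gas phase, at ωB97M-V/def2-TZVP//B3LYP-D3(BJ)/def2-SVP. The calculation puts the saddle point at a barrier of 30.7 kcal/mol above the reactant at its lowest located minimum, in electronic energy at ωB97M-V/def2-TZVP//B3LYP-D3(BJ)/def2-SVP in the gas phase. The blind forecast of 32.0 kcal/mol for the barrier in electronic energy above the reactant at its lowest located minimum at ωB97M-V/def2-TZVP//B3LYP-D3(BJ)/def2-SVP in the gas phase came out 1.3 kcal/mol too high, which counts as a hit.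

A chemist reading this will want to see the same structures under other methods. With the saddle point and the minima on both sides kept as optimised at B3LYP-D3(BJ)/def2-SVP, the barrier in electronic energy above the reactant at its lowest located minimum in the gas phase comes to 22.3 kcal/mol at B3LYP-D3(BJ)/def2-SVP, 21.3 kcal/mol at B3LYP/6-31G(d), 29.5 kcal/mol at M06-2X/def2-TZVP, 26.4 kcal/mol at PBE0-D3(BJ)/def2-SVP and 30.7 kcal/mol at ωB97M-V/def2-TZVP. Line each of three up against the method that made the geometries. Going from B3LYP-D3(BJ)/def2-SVP to M06-2X/def2-TZVP//B3LYP-D3(BJ)/def2-SVP, in electronic energy in the gas phase, raises the barrier, counted from the reactant at its lowest located minimum, by 7.2 kcal/mol. Next, going from B3LYP-D3(BJ)/def2-SVP to PBE0-D3(BJ)/def2-SVP//B3LYP-D3(BJ)/def2-SVP, in electronic energy in the gas phase, raises the barrier, counted from the reactant at its lowest located minimum, by 4.1 kcal/mol. The third comparison is this: going from B3LYP-D3(BJ)/def2-SVP to B3LYP/6-31G(d)//B3LYP-D3(BJ)/def2-SVP, in electronic energy in the gas phase, moves the barrier, counted from the reactant at its lowest located minimum, by 1.0 kcal/mol: the two values count as about the same.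

Solvent is the next thing a chemist picks. Going from the gas phase to a conductor-like polarizable continuum model of acetonitrile at B3LYP-D3(BJ)/def2-SVP, in electronic energy, moves the barrier, counted from the reactant at its lowest located minimum, by 0.4 kcal/mol: the two values count as about the same, and going from the gas phase to the SMD (solvation model based on density) continuum model of acetonitrile at B3LYP-D3(BJ)/def2-SVP, in electronic energy, moves the barrier, counted from the reactant at its lowest located minimum, by 0.4 kcal/mol: the two values count as about the same. With the other solvent, going from the gas phase to a conductor-like polarizable continuum model of toluene at B3LYP-D3(BJ)/def2-SVP, in electronic energy, moves the barrier, counted from the reactant at its lowest located minimum, by 0.2 kcal/mol: the two values count as about the same, and going from the gas phase to the SMD (solvation model based on density) continuum model of toluene at B3LYP-D3(BJ)/def2-SVP, in electronic energy, moves the barrier, counted from the reactant at its lowest located minimum, by 0.4 kcal/mol: the two values count as about the same.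

Where does the opening leave the molecule? The step carries a reaction energy of 17.0 kcal/mol between the reactant and the product, each at its lowest located minimum, in electronic energy at ωB97M-V/def2-TZVP//B3LYP-D3(BJ)/def2-SVP in the gas phase. The blind forecast of 12.0 kcal/mol for the reaction energy in electronic energy between the reactant and the product, each at its lowest located minimum at ωB97M-V/def2-TZVP//B3LYP-D3(BJ)/def2-SVP in the gas phase came out 5.0 kcal/mol too low. The path carries a reaction energy of 23.4 kcal/mol between the minima at the two ends of the path, in electronic energy at ωB97M-V/def2-TZVP//B3LYP-D3(BJ)/def2-SVP in the gas phase. It also shows a reaction energy of 16.9 kcal/mol between the minima at the two ends of the path, in electronic energy at B3LYP-D3(BJ)/def2-SVP in the gas phase.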